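The bonds to be made and broken stand in the drawing, `C[C:4]1(C)[CH:5]=[CH:8][C:9](c2cccc(Cl)c2)=[CH:2][S:7]1>>C[C:4](C)=[CH:5]/[CH:8]=[C:9](/c1cccc(Cl)c1)[CH:2]=[S:7]`: S7-C4 breaks, and no pair of atoms unlinked on the left is linked on the right. The step drawn here, read from left to right, is a six-electron ring opening of a 2H-thiopyran, in which the bond from sulfur to the saturated ring carbon breaks, to an open-chain thiocarbonyl compound with a cis middle double bond. The left-hand molecule is a six-membered ring of one sulfur and five carbons, with S7 joined to both C4 and C2 and the carbons running in the sequence C4, C5, C8, C9, C2. C4 carries two methyl groups and no hydrogen; C9 carries a phenyl ring with a chlorine meta to the point of attachment; C5, C8 and C2 each carry one hydrogen. The right-hand molecule is an open chain running S7, C2, C9, C8, C5, C4, with S7 at one end, bound to C2 alone, and C4 at the other. S7-C2 rises to a double bond, and C2, still bearing its hydrogen, becomes the thiocarbonyl carbon. C9-C2 drops to a single bond. C8-C9 rises to a double bond, and C5-C8 drops to a single bond. C4-C5 rises to a double bond, which places the two methyl groups on an alkene carbon at the end of the chain. Across C8-C9 the drawing puts C5 and C2 on the same side, with the chlorophenyl ring on the side opposite C5. A reaction energy is the difference between the reactant and the product, each at its lowest located minimum; the energies are electronic, in the gas phase; the geometries come from B3LYP-D3(BJ)/def2-SVP and stay the same at both levels. At B3LYP-D3(BJ)/def2-SVP this step's reaction energy is 13.4 kcal/mol; at ωB97M-V/def2-TZVP it is 19.5 kcal/mol: the reaction energy shifts by +6.1 kcal/mol. In this class, with 290 steps counted, the median shift is +5.6 kcal/mol and eight of ten fall between +3.8 kcal/mol and +7.0 kcal/mol; this step is among those counted and lies inside that span. Given a further step of the class, the estimate of the reaction energy at ωB97M-V/def2-TZVP is the value at B3LYP-D3(BJ)/def2-SVP plus 5.6 kcal/mol, give or take 1.8 kcal/mol, as far as that span reaches from the median; that margin is on the change of level alone. Applied to this step, the rule turns 13.4 kcal/mol into 19.0 kcal/mol (plus 5.6 kcal/mol); at ωB97M-V/def2-TZVP the calculation gives 19.5 kcal/mol, 0.5 kcal/mol away, inside the margin.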